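I begin with the bonds that change, and I write the step out: `O=[C:1]1[CH:8]=[C:4](OC(F)(F)F)[C@H:7]1F>>O=[C:1]=[CH:8]/[C:4](OC(F)(F)F)=[CH:7]/F`. C1-C7 breaks. That is the one bond lost, and no bond forms between atoms that were apart. C1-C8 rises to a double bond. C4-C7 rises to a double bond. C8-C4 drops to a single bond. The drawn ring has four atoms: C1, C8, C4 and C7. C1 carries the carbonyl oxygen, C4 the trifluoromethoxy group, C7 the fluorine. The product is an open chain: oxygen on C1, C1 on C8, C8 on C4, C4 on C7. As drawn, from left to right, this step is an electrocyclic ring opening of a cyclobutenone to a vinylketene.

Now I fix the ground under the numbers. The saddle point and the minima on both sides were optimised at B3LYP-D3(BJ)/def2-SVP, in gas phase. Every other level here is a single point on those geometries. That gives me three questions. How high is the barrier at the geometry's own level? What do the other levels give for this one saddle point? And where does the reaction energy stand at each?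

Energies are given in electronic energy at B3LYP-D3(BJ)/def2-SVP in the gas phase, unless something else is named, and a barrier is counted from the reactant at its lowest located minimum. I take the geometry's own level to start. The step carries a barrier of 21.1 kcal/mol in electronic energy above the reactant at its lowest located minimum at B3LYP-D3(BJ)/def2-SVP in the gas phase. For the two sides I write down a reaction energy in electronic energy between the separate, relaxed molecules of the two sides at B3LYP-D3(BJ)/def2-SVP in the gas phase that comes to -0.2 kcal/mol.

Now the dispersion term comes off. I stay with this saddle point. Here the calculation has a barrier of 21.7 kcal/mol in electronic energy above the reactant at its lowest located minimum at B3LYP/def2-SVP//B3LYP-D3(BJ)/def2-SVP in the gas phase. The two sides stand at a reaction energy in electronic energy between the separate, relaxed molecules of the two sides at B3LYP/def2-SVP//B3LYP-D3(BJ)/def2-SVP in the gas phase that comes to 0.3 kcal/mol. I want the dispersion term by itself as well. At B3LYP-D3(BJ)/def2-SVP, in electronic energy, the D3(BJ) dispersion term moves the barrier, counted from the reactant at its lowest located minimum, by 0.6 kcal/mol, which counts as about the same.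

I turn to the last one. The step now carries a barrier of 24.1 kcal/mol in electronic energy above the reactant at its lowest located minimum at PBE0-D3(BJ)/def2-SVP//B3LYP-D3(BJ)/def2-SVP in the gas phase. For the two sides I note a reaction energy in electronic energy between the separate, relaxed molecules of the two sides at PBE0-D3(BJ)/def2-SVP//B3LYP-D3(BJ)/def2-SVP in the gas phase that comes to 4.4 kcal/mol. What is the shift against the geometry's own level? In electronic energy in the gas phase, the change from B3LYP-D3(BJ)/def2-SVP to PBE0-D3(BJ)/def2-SVP//B3LYP-D3(BJ)/def2-SVP raises the barrier, counted from the reactant at its lowest located minimum, by 2.9 kcal/mol.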